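`C[C:9]#[C:8]C.C[B:3](Br)[Br:6]`

What sits on the reacting atoms as drawn? C8 and C9 each carry one methyl group, and B3 carries a methyl group and two bromine atoms, one of them Br6. The step is drawn as `C[C:9]#[C:8]C.C[B:3](Br)[Br:6]>>C/[C:9](=[C:8](\C)[Br:6])[B:3](C)Br`. The step drawn here, read from left to right, is a haloboration of an alkyne, boron and the halogen adding to one side over four centres.

Which molecules stand on each side? The left side holds two: `C[C:9]#[C:8]C`, a four-carbon alkyne with its triple bond between C9 and C8, and `CB(Br)Br`, a borane whose boron has three neighbours. The right side holds one, `CB(Br)/C(C)=C(/C)Br`, a bromoalkene with boron on its other alkene carbon.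

Which bonds differ between the sides? C9-B3 and C8-Br6 are new on the product side, and B3-Br6 is gone: Br6 passes from B3 to C8. C9-C8, triple on the left, is double on the right.

What stands at that double bond? C9 bears a methyl group and B3, and C8 bears a methyl group and Br6. As drawn, B3 and Br6 lie on one side of the double bond, the two methyl groups on the other.

Electronic energies in the gas phase are used throughout; the geometries come from B3LYP-D3(BJ)/def2-SVP and stay the same at both levels; reaction energies are differences between the separate, relaxed molecules of the two sides. The reaction energy of this step is -12.7 kcal/mol at M06-2X/def2-TZVP, -14.5 kcal/mol at ωB97M-V/def2-TZVP: the reaction energy shifts by -1.8 kcal/mol. Among the 62 steps counted for this class, the median shift is -1.2 kcal/mol, with eight of ten between -1.7 kcal/mol and -0.5 kcal/mol; this step is among those counted and lies under that span. For a further step in this class, the reaction energy at ωB97M-V/def2-TZVP is estimated as the one at M06-2X/def2-TZVP less 1.2 kcal/mol, usually to within 0.7 kcal/mol (how far that span reaches from its median); the margin tells how well the one level can stand in for the other in this class, not how accurate either is. Applied to this step, the rule turns -12.7 kcal/mol into -13.9 kcal/mol (less 1.2 kcal/mol); the calculation at ωB97M-V/def2-TZVP has -14.5 kcal/mol, 0.6 kcal/mol away, inside the margin; since the margin is the span's longer side, a step beyond the end nearer the median can still lie inside it.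

How often such an estimate holds was counted on some computed cases of the class; for further cases it may hold less often.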